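Groups on the reacting atoms first, read off `C[C:3](=O)[O:9]/[C:8](C)=[N:5]/CC#N>>C[C:3](=O)[N:5](CC#N)[C:8](C)=[O:9]`: C3 is the carbonyl carbon of an acetyl group, and that group sits on O9; C8 carries a methyl group, O9 and a double bond to N5; N5 carries a methylene that bears the cyano group. The step drawn here, read from left to right, is a Mumm rearrangement.

The left-hand molecule is an open-chain isoimide, with no ring anywhere in it. O9 links the acetyl carbonyl to C8, and C3, O9, C8 and N5 stand in a row along the chain. The right-hand molecule is an open-chain imide: N5 is bonded to three carbons, namely C3, C8 and the methylene, and C3 and C8 are both carbonyl carbons, each with one methyl group. The new bond on the product side is N5-C3. The bond that is gone is O9-C3: C3 passes from O9 to N5. C8-O9 rises to a double bond, and C8-N5 drops to a single bond. O9 has two carbon neighbours in the reactant, C3 and C8, and one in the product, C8. N5 has two carbon neighbours in the reactant and three in the product.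

The comparison is of electronic energies in the gas phase; a reaction energy is the difference between the reactant and the product, each at its lowest located minimum; the geometries come from B3LYP-D3(BJ)/def2-SVP and stay the same at both levels. This step's reaction energy reads -19.4 kcal/mol at B3LYP-D3(BJ)/def2-SVP and -15.7 kcal/mol at B3LYP-D3(BJ)/def2-TZVP: a shift of +3.7 kcal/mol. For this class (147 counted steps), the shift has a median of +2.1 kcal/mol, eight of ten from +1.2 kcal/mol to +2.8 kcal/mol; this step, one of those counted, lies over that span. Given a further step of the class, add 2.1 kcal/mol to its reaction energy at B3LYP-D3(BJ)/def2-SVP to estimate the one at B3LYP-D3(BJ)/def2-TZVP, usually to within 0.9 kcal/mol (how far the span above reaches from its median); that margin is on the change of level alone. On this step: -19.4 kcal/mol plus 2.1 kcal/mol gives -17.3 kcal/mol, against -15.7 kcal/mol at B3LYP-D3(BJ)/def2-TZVP; 1.6 kcal/mol apart, outside the margin.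

How often such an estimate holds was counted on some computed cases of the class; for further cases it may hold less often.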